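The groups on and next to the reacting atoms can be read from the drawing: `C/[N+:5]([CH2-:1])=[CH:2]/[C:8](C)=[O:6].c1cc([C:9]#[CH:3])co1>>C[N:5]1[CH2:1][C:9](c2ccoc2)=[CH:3][C@@H:2]1[C:8](C)=[O:6]`. As drawn, from left to right, this step is a 1,3-dipolar cycloaddition of an azomethine ylide to an alkyne. In the azomethine ylide, N5 carries a formal positive charge and a methyl group. C1 is a methylene end with a formal negative charge, joined to N5 by a single bond. C2 is double-bonded to N5 and bears one hydrogen and an acetyl group, whose carbonyl carbon C8 holds O6 and a methyl group. The alkyne is terminal: C3 bears one hydrogen, and C9 bears a furan ring, attached through a ring carbon that is not next to the ring oxygen. Two bonds form: C2-C3 joins the acetyl-bearing carbon to the hydrogen-bearing alkyne carbon, and C1-C9 joins the methylene end to the furan-bearing alkyne carbon. C3-C9, a triple bond in the alkyne, drops to a double bond. These two new bonds close a five-membered ring in the product, where N5 is neutral with single bonds to both its ring neighbours and C2 is a stereocentre. The two barriers are taken from the separated molecules; one level serves throughout, B3LYP-D3(BJ)/def2-SVP in the gas phase, for geometries and harmonic frequencies too; in this class two molecules meet at the saddle point. The zero-point energy is the vibrational energy left at absolute zero; the saddle point's share less the starting point's is added to the electronic barrier. For this step the calculation gives 4.0 kcal/mol in electronic energy and 4.7 kcal/mol with zero-point energy: its correction is +0.7 kcal/mol. The corrections of 209 counted steps of the class have a median of +1.2 kcal/mol; four fifths lie from +0.7 kcal/mol to +1.6 kcal/mol; the step told here lies at the lower end of that range. On a further step of the class add 1.2 kcal/mol to the electronic barrier and keep a margin of 0.5 kcal/mol: that held in at least four of five counted steps. The rule's answer for this step is 5.2 kcal/mol, the calculated barrier 4.7 kcal/mol; they part by 0.5 kcal/mol: inside the margin.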